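Reading `C[C@@:5]1(c2ccc([N+](=O)[O-])cc2)[CH2:7][C:4](=O)[O:6]1>>C[C:5](c1ccc([N+](=O)[O-])cc1)=[O:6].O=[C:4]=[CH2:7]` from the left, C5 carries a methyl group and a para-nitrophenyl ring, C4 carries a carbonyl oxygen, and C7, bonded to both of them, is a methylene group. The step drawn here, read from left to right, is a [2+2] cycloreversion of a beta-lactone to a ketene and a carbonyl compound.

The starting molecule holds a four-membered ring made of C5, C7, C4 and O6. C4 is the carbonyl carbon of a cyclic ester, and O6 is the ring oxygen that joins it to C5. C5 is a stereocentre as drawn, with four different partners: the methyl group, the aryl ring, C7 and O6. It bears no hydrogen, and C7 bears two. The nitro group stands on the aryl ring, para to the bond to C5.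

On the right stand two separate molecules. `C[C:5](=[O:6])c1ccc([N+](=O)[O-])cc1` is the ketone para-nitroacetophenone: C5 is its carbonyl carbon, O6 is its carbonyl oxygen, and the methyl group and the aryl ring are the two carbon groups on C5. `[CH2:7]=[C:4]=O` is ketene, with C7 as its methylene end and C4 as the middle carbon, double-bonded to its oxygen.

Two bonds break, C7-C5 and O6-C4, and both are bonds of the four-membered ring. C7-C4 rises to a double bond, the carbon-carbon double bond of the ketene. C5-O6 rises to a double bond, the carbonyl group of the ketone. C5 has three neighbours on the product side, and the stereocentre of the starting molecule is gone.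

Reaction energies are differences between the separate, relaxed molecules of the two sides; the two levels differ in how the energy is computed, not in the structures: the geometries are those of B3LYP-D3(BJ)/def2-SVP; the energies are electronic, in the gas phase. This step's reaction energy is 25.7 kcal/mol at M06-2X/def2-TZVP and 27.4 kcal/mol at ωB97M-V/def2-TZVP: a shift of +1.7 kcal/mol. Over 167 counted steps of this class, the shift has a median of +1.6 kcal/mol, eight of ten from +1.0 kcal/mol to +2.1 kcal/mol; among those counted, this step lies inside that span. Given a further step of the class, the reaction energy at ωB97M-V/def2-TZVP is estimated as the one at M06-2X/def2-TZVP plus 1.6 kcal/mol, allowing 0.6 kcal/mol, that span's farthest reach from its median; the margin tells how well the one level can stand in for the other in this class, not how accurate either is. Applied to this step, the rule turns 25.7 kcal/mol into 27.3 kcal/mol (plus 1.6 kcal/mol); at ωB97M-V/def2-TZVP the calculation gives 27.4 kcal/mol; the difference, 0.1 kcal/mol, is inside the margin.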